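What sits on the atoms that react? The step as drawn is `[CH2:4]=[CH:2][CH:6]=[CH2:1].CO/[CH:3]=[CH:7]/[N+](=O)[O-]>>CO[C@@H:3]1[CH2:4][CH:2]=[CH:6][CH2:1][C@H:7]1[N+](=O)[O-]`. C3 carries a methoxy group and C7 a nitro group, and these two carbons share a double bond. The four carbons C4, C2, C6 and C1 carry hydrogen alone.

Which bonds have to change? C4-C3 forms and C1-C7 forms. C2-C6 rises to a double bond. C4-C2 drops to a single bond, C6-C1 drops to a single bond and C3-C7 drops to a single bond. The reacting atoms form a ring of six atoms in the transition state, and the arrangement is exo.

As drawn, from left to right, this step is a Diels-Alder reaction.

Before any number is admitted, what should the structures lead one to expect? The forecaster reasoned that the nitro group on C7 would bring the barrier well below that of an unsubstituted alkene. It expected the methoxy group on C3 to offset part of that activation. The barrier was expected to sit a little above that of an alkene with the nitro group alone. The forecaster reasoned that trading two pi bonds for two sigma bonds would release a great deal of energy. It reasoned that lost conjugation of the nitro group and the methoxy oxygen with the alkene would pay back part of that gain. The forecaster thought the adjacent substituents in the product would cost a further share.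

What does the word barrier mean for this one saddle point? It can carry several numbers, all correct, and each needs its convention named. The level is ωB97M-V/def2-TZVP//B3LYP-D3(BJ)/def2-SVP in the gas phase and the energies are given in electronic energy, unless something else is named; a barrier is counted from the separated molecules.

How high, then, is the climb? The calculation arrives at a barrier in electronic energy above the separated molecules at ωB97M-V/def2-TZVP//B3LYP-D3(BJ)/def2-SVP in the gas phase that comes to 22.9 kcal/mol. The blind forecast of 19.0 kcal/mol for the barrier in electronic energy above the separated molecules at ωB97M-V/def2-TZVP//B3LYP-D3(BJ)/def2-SVP in the gas phase came out 3.9 kcal/mol too low.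

How far does that figure move when the structures stay and only the method of the energy changes? Keeping the structures of the saddle point and of the minima on both sides as B3LYP-D3(BJ)/def2-SVP gave them, the barrier in electronic energy above the separated molecules in the gas phase is 16.3 kcal/mol at B3LYP-D3(BJ)/def2-SVP, 20.7 kcal/mol at B3LYP-D3(BJ)/def2-TZVP, 19.2 kcal/mol at M06-2X/6-311+G(d,p), 24.1 kcal/mol at ωB97X-D/def2-TZVP and 22.9 kcal/mol at ωB97M-V/def2-TZVP. Each of these can also be read as a shift against the method that supplied the geometry. Start with the first comparison: in electronic energy in the gas phase, the change from B3LYP-D3(BJ)/def2-SVP to B3LYP-D3(BJ)/def2-TZVP//B3LYP-D3(BJ)/def2-SVP raises the barrier, counted from the separated molecules, by 4.4 kcal/mol. Alongside it, in electronic energy in the gas phase, the change from B3LYP-D3(BJ)/def2-SVP to M06-2X/6-311+G(d,p)//B3LYP-D3(BJ)/def2-SVP raises the barrier, counted from the separated molecules, by 2.9 kcal/mol. And in electronic energy in the gas phase, the change from B3LYP-D3(BJ)/def2-SVP to ωB97X-D/def2-TZVP//B3LYP-D3(BJ)/def2-SVP raises the barrier, counted from the separated molecules, by 7.8 kcal/mol.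

Where does the step lead? A sceptic asks next what the two sides are worth, and between which end points. The calculation yields a -45.6 kcal/mol reaction energy in electronic energy between the separate, relaxed molecules of the two sides at ωB97M-V/def2-TZVP//B3LYP-D3(BJ)/def2-SVP in the gas phase. On that quantity, the blind forecast of -36.0 kcal/mol for the reaction energy in electronic energy between the separate, relaxed molecules of the two sides at ωB97M-V/def2-TZVP//B3LYP-D3(BJ)/def2-SVP in the gas phase came out 9.6 kcal/mol too high. A second way of counting brings a -32.5 kcal/mol reaction energy in electronic energy between the minima at the two ends of the path at B3LYP-D3(BJ)/def2-SVP in the gas phase. Beside it stands a -36.9 kcal/mol reaction energy in electronic energy between the minima at the two ends of the path at ωB97M-V/def2-TZVP//B3LYP-D3(BJ)/def2-SVP in the gas phase.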